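Read as drawn, the reactant carries a trifluoromethyl group and a dioxolane ring on one carbon of a lactone ring, and a methylene group stands next to that carbon: `O=[C:9]1[CH2:1][C@@:8](C2OCCO2)(C(F)(F)F)[O:4]1>>O=[C:9]=[O:4].FC(F)(F)[C:8](C1OCCO1)=[CH2:1]`.

The step drawn here, read from left to right, is a loss of carbon dioxide from a beta-lactone ([2+2] cycloreversion to an alkene).

The reactant `O=[C:9]1[CH2:1][C@@:8](C2OCCO2)(C(F)(F)F)[O:4]1` is a single molecule with two rings. The lactone ring has four members, and the dioxolane ring has five. Taken in sequence, the lactone ring consists of C9, C1, C8 and O4, and O4 closes it back onto C9. C9 is the carbonyl carbon: it bears a carbonyl oxygen outside the ring and is bonded to the ring oxygen O4 and to C1. C1 is the methylene carbon, with two hydrogens, and it links C9 to C8. C8 bears no hydrogen: its four bonds go to C1, to O4, to the carbon of the trifluoromethyl group, and to the dioxolane carbon that stands between that ring's two oxygens. These four partners differ, so C8 is a stereocentre, and the structure is drawn as one configuration at that atom.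

Two bonds of the lactone ring break in this step: C1-C9 and C8-O4. They are opposite sides of the ring and share no atom. The other two ring bonds remain and change their order: C1-C8 rises to a double bond, and O4-C9 rises to a double bond. No bond of the trifluoromethyl group or of the dioxolane ring changes. The equation names these changes and leaves their timing open. The products are carbon dioxide `O=[C:9]=[O:4]`, made up of C9, O4 and the carbonyl oxygen, and the alkene `[CH2:1]=[C:8](C1OCCO1)C(F)(F)F`, in which C1 is a terminal methylene end and C8, bearing the trifluoromethyl group and the dioxolane ring, is no longer a stereocentre.

Both barriers count from the reactant at its lowest located minimum, at B3LYP-D3(BJ)/def2-SVP, with geometries and harmonic frequencies of that level, as an ideal gas at 298.15 K and 1 atm; in this class one molecule passes through the saddle point. The Gibbs free energy of activation is the electronic barrier plus the changes in zero-point energy and thermal enthalpy, plus the entropy term, which is minus the temperature times the change in entropy. The barrier goes from 41.9 kcal/mol in electronic energy to 39.1 kcal/mol in free energy: by -2.8 kcal/mol. The entropy term alone comes to -0.6 kcal/mol: a single molecule keeps its translation and nearly all its rotation on the way to the saddle point. Four in five of 170 counted reactions of the class show a correction from -3.4 kcal/mol to -2.3 kcal/mol, median -2.9 kcal/mol; here it lies inside that range. Among these reactions a correction of -2.9 kcal/mol brought the electronic barrier to the one in free energy, within a margin of 0.6 kcal/mol, in at least four cases in five. 41.9 kcal/mol less 2.9 kcal/mol leaves 39.0 kcal/mol; computed: 39.1 kcal/mol; the gap, 0.1 kcal/mol, lies inside the margin.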